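In `C[Si:5](C)(C)[C:6](CC#N)=[O:3]>>C[Si:5](C)(C)[O:3][C:6]CC#N` the bond to be made is Si5-O3, the bond to be broken is Si5-C6, and C6-O3 drops to a single bond. As drawn, from left to right, this step is a 1,2-shift of silicon from carbon to oxygen in an acylsilane. The reactant `C[Si:5](C)(C)[C:6](=[O:3])CC#N` is a small neutral molecule built around one carbonyl group. Its carbon, C6, has three neighbours: O3 through the double bond, the silicon atom Si5, and a methylene carbon. The side chain on C6 is a cyanomethyl group: a methylene carbon with two hydrogens and a cyano group at its end. Si5 has four carbon neighbours, the three methyl groups and C6. O3 has C6 as its one neighbour and carries nothing else. Si5 and O3 are both bonded to C6, so the new bond joins two neighbours of one carbon. The three methyl groups, the methylene carbon and the cyano group keep all their bonds from one side of the arrow to the other, and no hydrogen changes its place. Both sides carry the same atoms and no formal charge. In the product `C[Si:5](C)(C)[O:3][C:6]CC#N` the new link is the Si5-O3 bond, which turns O3 into a bridge between Si5 and C6. Si5 now has O3 in the place of C6 beside its three methyl groups. C6 is drawn with two neighbours, O3 and the methylene carbon, and no further group, a carbene carbon. The geometries come from B3LYP-D3(BJ)/def2-SVP; the barriers, electronic energies in the gas phase, count from the reactant at its lowest located minimum. At M06-2X/def2-TZVP this step's barrier is 33.8 kcal/mol, at ωB97M-V/def2-TZVP 33.0 kcal/mol: a move by -0.8 kcal/mol. Its class, 81 steps computed alike, has a median of -0.2 kcal/mol for that change, with eight of ten from -0.4 kcal/mol to +0.1 kcal/mol: this step lies under the lower end of that span. Between M06-2X/def2-TZVP and ωB97M-V/def2-TZVP the class's median move is small, -0.2 kcal/mol: on a next step of this class computed alike it is the allowance that counts: 0.3 kcal/mol around the barrier at M06-2X/def2-TZVP with the median added, as in eight of ten or more of these steps. On this step itself 33.8 kcal/mol with the median added gives 33.6 kcal/mol, 0.6 kcal/mol from the 33.0 kcal/mol at ωB97M-V/def2-TZVP: outside that allowance; with nothing added the two barriers lie 0.8 kcal/mol apart; this step is itself among the 81 steps counted.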